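Look with me at the step the forecaster met: `N(C([C@H:8](c1ccccc1)NS(=O)(c1cccc(C(NO)=O)c1)=O)=O)c1ccc(OC)cc1.O=C1c2c(cccc2)C([N:7]1[O:3])=O>>N(c1ccc(OC)cc1)C([C:8](NS(=O)(c1cc(C(NO)=O)ccc1)=O)c1ccccc1)=O.O=C1[N:7](C(=O)c2c1cccc2)[OH:3]`. The drawing shows a hydrogen atom transfer to the phthalimide N-oxyl radical. The forecaster was shown the drawings, the changing bonds, the method and the questions, but no number.

What was its first thought? The forecaster judged that O3 of the oxyl was an electrophilic oxygen. It reasoned that the new bond to H8 would be unusually strong, because the two imide carbonyls would destabilise the oxyl radical.

And the other side of the transfer? The forecaster argued that the C8-H8 bond was weak, since the radical left at C8 would spread into the phenyl ring and the amide carbonyl. It expected some help from the nitrogen lone pair as well. From all this, you should get a step that clearly releases energy.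

Is that the whole story? The forecaster pictured two effects working against this driving force. It reasoned that the sulfonyl group would pull density from the nitrogen, and it reasoned that the polar match with the oxyl would be only moderate. It expected that the phenyl ring and the amide could not both lie coplanar with the breaking bond at the transition state, mistaking this for the geometry of best overlap, which in fact has the bond roughly perpendicular to their planes. On the forecaster's premise, only part of the radical stabilisation should then be felt at the transition state.

How high should the barrier be? The forecaster expected the lost carbon-hydrogen stretching zero-point energy to bring the free energy barrier below the electronic one, and it expected stiffer soft modes to push it up slightly.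

What about the geometry? It expected a transition state close to symmetric, with H8-O3 the longer of the two distances.

Now to the calculation. The measure is gas-phase free energy (298 K, 1 atm, low modes treated after Grimme), from the complex of the two partners. The origin of both geometries and energies is a neural network potential named OrbMol v2. The potential approximates ωB97M-V with def2-TZVPD. A small network taught on similar steps at the potential's target DFT level corrected each electronic energy.

How do the two sides of the step compare in energy? The calculation arrives at a reaction energy that comes to 2.5 kcal/mol from the first minimum to the last, where the products stay together as one complex. At this level, from complex to complex, the guess that the step would clearly release energy did not hold. For the height, this step has an activation barrier of 19.9 kcal/mol. The blind forecast of 11.0 kcal/mol for the barrier lay 8.9 kcal/mol too low. The barrier starts from one conformer and arrangement of the partners, and a lower one is not ruled out.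

Next, look at N7-O3 on the oxyl: you find an N7-O3 separation of 1.25 Å in the path's first minimum, then an N7-O3 distance of 1.32 Å in the transition state and an N7-O3 distance of 1.36 Å at the product end of the path.

Take the breaking bond, C8-H8. The reactant side has a C8-H8 separation of 1.09 Å at the reactant end, and the saddle point shows C8-H8 at 1.33 Å in the transition state. The forecast of 1.25 Å for C8-H8 ended up 0.08 Å too short.

What of the new bond, H8-O3? The product side shows an H8-O3 length of 0.97 Å at the product end of the path, and the saddle point has H8-O3 measuring 1.25 Å at the saddle. The forecast of 1.28 Å for H8-O3 came out 0.03 Å too long. Not drawn is a hydrogen bond at all three points, from a hydrogen on nitrogen that stays on its atom to a carbonyl oxygen (two bonds from N7). Thermal terms come from the uncorrected potential.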